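The reactant `C[C@H:2]([CH2:6]CCC#N)[N+:4](C)(C)[O-:5]` is an amine oxide: N4 bears a formal positive charge, two methyl groups and O5, which bears a formal negative charge, and N4 is bonded to C2. C2 also bears a methyl group and one hydrogen and is a stereocentre as drawn; next to it stands C6, a methylene carbon that holds H6 and a chain of two further methylene groups ending in a cyano group. The step as drawn is `C[C@H:2]([CH2:6]CCC#N)[N+:4](C)(C)[O-:5]>>C/[CH:2]=[CH:6]\CCC#N.C[N:4](C)[OH:5]`. As drawn, from left to right, this step is a Cope elimination. The products are the alkene `C/[CH:2]=[CH:6]\CCC#N` and dimethylhydroxylamine `C[N:4](C)[OH:5]`. H6 passes from C6 to O5: the H6-C6 bond breaks and the H6-O5 bond forms. C2-N4 breaks, and C6-C2 rises to a double bond, drawn cis, with the methyl group of C2 and the cyano-bearing chain of C6 on one side. C2 and C6 each hold one hydrogen in the alkene. Neither N4 nor O5 carries a formal charge in the hydroxylamine, where O5 is a hydroxyl oxygen. All barriers rest on electronic energies from B3LYP-D3(BJ)/def2-SVP; each barrier stands above the reactant at its lowest located minimum; the geometries are those optimised in the gas phase, and a solvent model enters by single-point energies on them. This step's barrier is 23.3 kcal/mol in a conductor-like polarizable continuum model of acetonitrile and 21.7 kcal/mol in the SMD (solvation model based on density) continuum model of acetonitrile: the change of model shifts the barrier by -1.6 kcal/mol. With 77 steps of this class counted, the shifts centre on a median of -1.2 kcal/mol, with eight of ten inside -1.6 kcal/mol to -0.8 kcal/mol; this step, itself counted, lies at the lower edge of that span. For a further step that belongs to this class, the estimate of the barrier in the SMD model of acetonitrile is the value in the conductor-like model of acetonitrile less 1.2 kcal/mol, plus or minus 0.4 kcal/mol (so far does the span reach from its median); the margin takes up the spread of the shift: how near a continuum model comes to a real solvent is another matter. On the present step 23.3 kcal/mol less 1.2 kcal/mol comes out at 22.1 kcal/mol, while the SMD model of acetonitrile gives 21.7 kcal/mol, and that leaves 0.4 kcal/mol, inside the margin; with nothing taken off the gap would be 1.6 kcal/mol. On the same geometries the more reliable ωB97M-V/def2-TZVP puts this step's gas-phase barrier 10.9 kcal/mol higher than B3LYP-D3(BJ)/def2-SVP does.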